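`COC(=O)c1ccc(-c2cc[n:8][c:6]([N:3]=[N+:9]=[N-:1])c2)cc1`

Look at the left side of this reaction with me, and start at the ring nitrogen N8. Its neighbour in the pyridine ring, C6, carries the azide chain, with N3 bonded to C6, a formal plus charge on N9 and a formal minus charge on the end atom N1. Here is the reaction as drawn: `COC(=O)c1ccc(-c2cc[n:8][c:6]([N:3]=[N+:9]=[N-:1])c2)cc1>>COC(=O)c1ccc(-c2cc[n:8]3[c:6](c2)[n:3][n:9][n:1]3)cc1`. The step drawn here, read from left to right, is an azide-tetrazole ring closure.

What else does the reactant carry? Beyond C6 comes a ring carbon bearing hydrogen, and then the ring carbon para to N8. That carbon holds a benzene ring, and at the para position of the benzene ring sits a methyl ester group. N8 itself has only its two ring neighbours, and N1 has only N9.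

Now turn to the right side. Which bond is new? N8-N1 forms, joining the end of the azide chain to the ring nitrogen. Which bond is gone? None is drawn as broken. C6-N3 gains double-bond character in the product. What ring do you get? The product has a new ring of five members, one carbon and four nitrogens, fused to the pyridine ring through a shared pair of atoms. Its members are N8, C6, N3, N9 and N1. N8 now has three neighbours, all within the ring system, and the formal charges of the azide chain are gone from the drawing.

Only the level of the energy changes: the geometries are those of B3LYP-D3(BJ)/def2-SVP; by reaction energy is meant the difference between the reactant and the product, each at its lowest located minimum; electronic energies in the gas phase are used throughout. At B3LYP/def2-SVP this step's reaction energy is 2.2 kcal/mol; at B3LYP-D3(BJ)/def2-SVP it is 1.5 kcal/mol; that is a shift of -0.7 kcal/mol. Over 401 counted steps of this class, the shift has a median of -0.8 kcal/mol, eight of ten from -1.2 kcal/mol to -0.3 kcal/mol; this step is among those counted and lies inside that span. For a further step of this class, its reaction energy at B3LYP/def2-SVP less 0.8 kcal/mol stands for the one at B3LYP-D3(BJ)/def2-SVP, with a margin of 0.5 kcal/mol, as far as that span reaches from the median; that margin is on the change of level alone. Applied to this step, the rule turns 2.2 kcal/mol into 1.4 kcal/mol (less 0.8 kcal/mol); the value computed at B3LYP-D3(BJ)/def2-SVP is 1.5 kcal/mol, 0.1 kcal/mol away, inside the margin. With the geometries unchanged, a better level, ωB97M-V/def2-TZVP, gives this step a reaction energy of -4.1 kcal/mol. In electronic energy the step is therefore downhill, not uphill.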